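The forecaster thought at once of a cycloreversion that throws out dinitrogen. I read the drawing for myself before going further. The reactant is `O=C([C:3]1=[CH:1][CH2:5][N:8]=[N:2][CH2:6]1)C(F)(F)F`, a six-membered ring. C3 carries the trifluoroacetyl group. C3 also holds the ring double bond to C1. N8 and N2 are the azo unit, and each is tied to a methylene carbon: N8 to C5, N2 to C6. Across the arrow stand the diene `[CH2:5]=[CH:1][C:3](=[CH2:6])C(=O)C(F)(F)F` and dinitrogen `[N:8]#[N:2]`. Now the bookkeeping. Two bonds break, C5-N8 and C6-N2. C5-C1 rises to a double bond. C3-C6 rises to a double bond. C1-C3 drops to a single bond. N2-N8 goes from double to triple.

That much is plain from the drawing. What would a mind with only this drawing say next? The forecaster reasoned that the step should be strongly downhill, with very stable dinitrogen and a conjugated diene as the reward. From that slope the forecaster inferred an early transition state. The carbon-nitrogen bonds should then be only moderately stretched. The barrier should sit below that of most cycloreversions because the leaving fragment would be dinitrogen.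

The two cleavages came next. The forecaster reasoned that the trifluoroacetyl group on C3 would make them uneven. Stretching C6-N2 should build electron deficiency on C6, and that deficiency could spread into the alkene and, the forecaster mistakenly thought, the electron-poor carbonyl, which in fact sits on the middle carbon of that allyl unit and cannot share it. On the same mistaken view, stretching C5-N8 should gain only allylic help from the C1-C3 double bond, though this is the allyl unit whose conjugation runs on into the carbonyl. The forecaster concluded that C6-N2 should be the longer of the two at the transition state. Both were expected to stay in the range of partly broken bonds.

I leave the forecast there and turn to the calculation. One convention needs stating before any energy. Energies are given in electronic energy at B3LYP-D3(BJ)/def2-TZVP//B3LYP-D3(BJ)/def2-SVP in the gas phase, unless something else is named, and a barrier is counted from the reactant at its lowest located minimum.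

I start with the overall balance of the step: a -32.2 kcal/mol reaction energy in electronic energy between the separate, relaxed molecules of the two sides at B3LYP-D3(BJ)/def2-TZVP//B3LYP-D3(BJ)/def2-SVP in the gas phase. Next, the shape of the route. The path runs in one stage. The saddle point on that route has a single imaginary frequency of 459i cm-1. Now its height. The calculation gives a 7.9 kcal/mol barrier in electronic energy above the reactant at its lowest located minimum at B3LYP-D3(BJ)/def2-TZVP//B3LYP-D3(BJ)/def2-SVP in the gas phase. The blind forecast of 28.0 kcal/mol for the barrier in electronic energy above the reactant at its lowest located minimum at B3LYP-D3(BJ)/def2-TZVP//B3LYP-D3(BJ)/def2-SVP in the gas phase was 20.1 kcal/mol too high.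

I go to the geometry, one bond at a time. I take C5-N8 now. This bond begins with a C5-N8 distance of 1.52 Å at the reactant end of the path. The optimised structure has a C5-N8 distance of 1.95 Å at the transition state. The forecast of 2.02 Å for C5-N8 was 0.07 Å too long, which counts as a hit.

Now the other breaking bond. C6-N2 begins with a C6-N2 distance of 1.51 Å at the reactant end of the path. The optimised structure has a C6-N2 distance of 1.70 Å at the transition state. The forecast of 2.18 Å for C6-N2 was 0.48 Å too long. C5-N8 at the transition state, 1.95 Å, is longer than C6-N2, 1.70 Å. The forecast that C6-N2 would be the longer of the two does not hold.

Lengths alone leave the position of the saddle point open, so I want electronic measures as well. The bond orders are of Wiberg's kind, in the IAO basis and the charges are IAO charges, at B3LYP-D3(BJ)/def2-SVP. I look at the azo unit. N8 carries a charge of -0.08 e on N8 at the reactant end of the path, and then a charge of -0.04 e on N8 at the transition state. N2 carries a charge of -0.08 e on N2 at the reactant end of the path, and then a charge of -0.03 e on N2 at the transition state.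

On to the bonds themselves. The two that break stand at a C5-N8 bond order of 0.51 and a C6-N2 bond order of 0.68. Around the rest of the ring I find a C5-C1 bond order of 1.36, a C3-C6 bond order of 1.19 and an N2-N8 bond order of 2.36. The remaining bond has a C1-C3 bond order of 1.45. The motion over the saddle point deserves a look too. Of the stretching of the two breaking bonds in the imaginary mode, C5-N8 makes up 62%.

How far has each cleavage come? C5-N8 has made 45% of its change in bond order at the transition state. C6-N2 has made 28% of its change in bond order. The two breaking bonds have made 37% of their change in bond order on average. The blind forecast that the transition state would be early holds: this is an early transition state.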